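Take the structures first, and read off what sits on the atoms that will react. Here is the step as drawn: `COC(=O)[N-:9]/[N+:8](C)=[N:5]/C.C1C[CH:6]=[CH:7]O1>>COC(=O)[N:9]1[N:8](C)[N:5](C)[C@@H:7]2OCC[C@H:6]12`. Start with the chain of three nitrogens, N9, N8 and N5. You see a methoxycarbonyl group on N9, which also carries the formal negative charge. N8, in the middle, carries a methyl group and the formal positive charge. N5 carries the other methyl group, and a double bond joins it to N8. Now turn to the other molecule, `[CH:6]1=[CH:7]OCC1`. You have a ring of five atoms with one oxygen in it, and the double bond C6-C7 lies inside that ring. The ring oxygen sits on C7, and a ring methylene group sits on C6.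

The step drawn here, read from left to right, is a 1,3-dipolar cycloaddition of an azimine to an alkene.

Compare the two sides of the drawing and you find N5 joined to C7 and N9 joined to C6, so two new bonds form and a new ring of five atoms closes through N5, N8, N9, C6 and C7. On the right-hand side, C6 and C7 belong to both rings. N5-N8 drops to a single bond, and C7-C6 drops to a single bond too. The formal charges on N8 and N9 are gone from the right-hand side. The transition state here is the exo one: the rest of the ring that holds C7 and C6 points away from N8, the dipole's middle atom.

Energies are given in electronic energy at B3LYP-D3(BJ)/def2-SVP in the gas phase, unless something else is named, and a barrier is counted from the complex of the two partners. The bond orders are of Wiberg's kind, in the IAO basis and the charges are IAO charges.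

Now put your finger on N5 and C7, and on N9 and C6. 2% into the stretch of the path in which the bonds change, the electronic energy at B3LYP-D3(BJ)/def2-SVP in the gas phase stands at 8.7 kcal/mol above the complex of the two partners; N5-C7 is 2.67 Å long (bond order 0.05), N9-C6 is 2.63 Å long (0.05).

Where does the transition state lie? The transition state lies at 47% of the stretch of the path in which the bonds change. How far have the bond changes come there? Judged by how far the bond changes have come, the transition state is early. And how long are N5-C7 and N9-C6 at that spot? 47% into the stretch of the path in which the bonds change, the electronic energy at B3LYP-D3(BJ)/def2-SVP in the gas phase stands at 15.5 kcal/mol above the complex of the two partners; N5-C7 is 2.14 Å long (bond order 0.34), N9-C6 is 2.17 Å long (0.32).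

How high is that saddle point? In the calculation you meet a barrier in electronic energy above the complex of the two partners at B3LYP-D3(BJ)/def2-SVP in the gas phase that comes to 15.5 kcal/mol. Beside it stands a barrier in electronic energy above the complex of the two partners at ωB97M-V/def2-TZVP//B3LYP-D3(BJ)/def2-SVP in the gas phase that comes to 20.2 kcal/mol. The path has a single stage.

Go back once more to N5-C7 and N9-C6. 97% into the stretch of the path in which the bonds change, the electronic energy at B3LYP-D3(BJ)/def2-SVP in the gas phase stands at 20.5 kcal/mol below the complex of the two partners; N5-C7 is 1.55 Å long (bond order 0.92), N9-C6 is 1.63 Å long (0.88).

Note that the point at 97% of that stretch is not the path's end: its energy stands 12.6 kcal/mol above the minimum at the product end of the path. The calculation gives a -33.1 kcal/mol reaction energy in electronic energy between the minima at the two ends of the path at B3LYP-D3(BJ)/def2-SVP in the gas phase.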